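The task is to follow the reaction `[N-:3]=[N+:9]=[O:8].CC(=O)OC[C:5]1=[CH:1]CCC1>>CC(=O)OC[C@:5]12CCC[C@H:1]1[O:8][N:9]=[N:3]2` along its path from reactants to product and to state the height of its barrier. The bonds change in a ring of five atoms: O8, N9 and N3 come from `[N-:3]=[N+:9]=[O:8]`, and C1 and C5 come from `CC(=O)OC[C:5]1=[CH:1]CCC1`. Going round, the ring runs from C1 to O8, on to N9 and N3, then to C5 and back to C1. As drawn, N9 stands in the middle of the three-atom chain with a positive formal charge, N3 at one terminus with a negative formal charge, and O8 at the other terminus. The alkene lies in a carbon ring of five members. C1 carries a hydrogen, and C5 carries the methylene group that bears the ester group through its oxygen. Three further methylene groups link C1 to C5 around the carbon ring. Two bonds form, O8-C1 and N3-C5. C1-C5 drops to a single bond, and O8-N9 drops to a single bond. N3-N9 is drawn double on both sides. In the product `CC(=O)OC[C@:5]12CCC[C@H:1]1[O:8][N:9]=[N:3]2`, the new ring shares C1-C5 with the carbon ring.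

The step drawn here, read from left to right, is a 1,3-dipolar cycloaddition of nitrous oxide to an alkene. The path has a single stage. Bond orders are Wiberg bond orders in the IAO basis. Unless something else is named, an energy here is an electronic energy at B3LYP-D3(BJ)/def2-SVP in the gas phase, and a barrier is counted from the complex of the two partners.

Start with the two pairs of atoms that are to be joined, O8 with C1 and N3 with C5. 26% into the stretch of the path in which the bonds change, the electronic energy at B3LYP-D3(BJ)/def2-SVP in the gas phase stands at 21.8 kcal/mol above the complex of the two partners; O8-C1 is 2.26 Å long (bond order 0.17), N3-C5 is 2.22 Å long (0.21).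

Where does the transition state lie? The transition state lies at 42% of the stretch of the path in which the bonds change. How high is the barrier? The computed path has a 24.0 kcal/mol barrier in electronic energy above the complex of the two partners at B3LYP-D3(BJ)/def2-SVP in the gas phase. Beside it stands a 28.6 kcal/mol barrier in electronic energy above the complex of the two partners at ωB97M-V/def2-TZVP//B3LYP-D3(BJ)/def2-SVP in the gas phase. How far have the two forming bonds come at the transition state? The two forming bonds have made 37% of their change in bond order at the transition state, on average: by that measure (under 40% early, over 60% late) it is early; where it lies on the way, in per cent of the stretch, is another measure.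

Turn again to O8-C1 and N3-C5, now on the other side of the barrier. 99% into the stretch of the path in which the bonds change, the electronic energy at B3LYP-D3(BJ)/def2-SVP in the gas phase stands at 4.1 kcal/mol below the complex of the two partners; O8-C1 is 1.55 Å long (bond order 0.85), N3-C5 is 1.55 Å long (0.91). At 99% of that stretch the path is not yet at its end: the energy there lies 4.0 kcal/mol above the minimum at the product end of the path. The calculation finds a reaction energy of -8.1 kcal/mol in electronic energy between the minima at the two ends of the path at B3LYP-D3(BJ)/def2-SVP in the gas phase.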